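`C[C:2](=[O:3])[C@@:4](O)([O-:5])[CH:8](C)C`

In the reactant, C2 is a ketone carbon that carries a methyl group and the doubly bonded oxygen O3. Beside it stands C4, which bears a hydroxyl group, the negatively charged oxygen O5 and an isopropyl group attached through C8. The reaction as drawn is `C[C:2](=[O:3])[C@@:4](O)([O-:5])[CH:8](C)C>>C[C@:2]([O-:3])([C:4](O)=[O:5])[CH:8](C)C`. In this step the new bond C8-C2 forms and C4-C8 breaks. O5-C4 rises to a double bond, and C2-O3 drops to a single bond. The isopropyl group thus moves from C4 to C2, the negative charge is drawn on O3, and C4 becomes the carbon of a carboxylic acid.

The step drawn here, read from left to right, is a 1,2-shift of a carbon group in the hydroxide adduct of an aliphatic 1,2-diketone, the migration step of the benzilic acid rearrangement.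

In the forecaster's view the alkoxide oxygen O5 would feed electron density into the breaking bond. It reasoned that C4 would thereby pass from a high-energy diolate centre to an acid carbon stabilised by both oxygens. The forecaster thought the pi bond of C2 would polarise toward O3 as C8 approached. It judged that a secondary alkyl group would migrate less readily than an aryl group, but that it should still be able to bridge. The forecaster reasoned that the new alkoxide would be a worse charge carrier than the diolate oxygen. It expected the gain from the acid carbonyl to outweigh this, and it expected the step to run downhill.

The next question is the height of the saddle point. What follows is electronic energy at ωB97M-V/def2-TZVP on geometries from B3LYP-D3(BJ)/ma-def2-SVP (with p functions on hydrogen) in a conductor-like polarizable continuum model of water wherever nothing else is named, with each barrier counted from the reactant at its lowest located minimum; the geometries were optimised in that medium too. The climb from the reactant comes out as a 24.2 kcal/mol barrier in electronic energy above the reactant at its lowest located minimum at ωB97M-V/def2-TZVP//B3LYP-D3(BJ)/ma-def2-SVP (with p functions on hydrogen) in a conductor-like polarizable continuum model of water. The blind forecast of 17.0 kcal/mol for the barrier in electronic energy above the reactant at its lowest located minimum at ωB97M-V/def2-TZVP//B3LYP-D3(BJ)/ma-def2-SVP (with p functions on hydrogen) in a conductor-like polarizable continuum model of water lies 7.2 kcal/mol under the calculated value.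

The bare electronic energy is the first of several kinds of energy. Zero-point motion brings the step to a 23.0 kcal/mol barrier in electronic energy with zero-point energy above the reactant at its lowest located minimum at ωB97M-V/def2-TZVP//B3LYP-D3(BJ)/ma-def2-SVP (with p functions on hydrogen) in a conductor-like polarizable continuum model of water. The enthalpy picture has a 22.8 kcal/mol barrier in enthalpy above the reactant at its lowest located minimum at ωB97M-V/def2-TZVP//B3LYP-D3(BJ)/ma-def2-SVP (with p functions on hydrogen) in a conductor-like polarizable continuum model of water. The harmonic treatment of the free energy gives a 23.0 kcal/mol barrier in free energy (harmonic, 1 atm) above the reactant at its lowest located minimum at ωB97M-V/def2-TZVP//B3LYP-D3(BJ)/ma-def2-SVP (with p functions on hydrogen) in a conductor-like polarizable continuum model of water, and the other standard state gives a 23.0 kcal/mol barrier in free energy (harmonic, 1 M) above the reactant at its lowest located minimum at ωB97M-V/def2-TZVP//B3LYP-D3(BJ)/ma-def2-SVP (with p functions on hydrogen) in a conductor-like polarizable continuum model of water. The treatment of low modes after Grimme places the entropy of each vibration between that of a harmonic oscillator and that of a free rotor, closer to the rotor the softer the vibration, while zero-point energy and enthalpy stay harmonic. That treatment yields a 23.2 kcal/mol barrier in free energy (low modes after Grimme, 1 atm) above the reactant at its lowest located minimum at ωB97M-V/def2-TZVP//B3LYP-D3(BJ)/ma-def2-SVP (with p functions on hydrogen) in a conductor-like polarizable continuum model of water. On the other standard state it yields a 23.2 kcal/mol barrier in free energy (low modes after Grimme, 1 M) above the reactant at its lowest located minimum at ωB97M-V/def2-TZVP//B3LYP-D3(BJ)/ma-def2-SVP (with p functions on hydrogen) in a conductor-like polarizable continuum model of water.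

The structures can also be kept while the electronic method changes. With the saddle point and the minima on both sides kept as optimised at B3LYP-D3(BJ)/ma-def2-SVP (with p functions on hydrogen), the barrier in electronic energy above the reactant at its lowest located minimum in a conductor-like polarizable continuum model of water comes to 19.8 kcal/mol at B3LYP-D3(BJ)/ma-def2-SVP (with p functions on hydrogen), 18.7 kcal/mol at B3LYP-D3(BJ)/def2-TZVP, 23.4 kcal/mol at ωB97X-D/def2-TZVP and 24.2 kcal/mol at ωB97M-V/def2-TZVP.

The surrounding medium comes last. Going from the gas phase to a conductor-like polarizable continuum model of water at B3LYP-D3(BJ)/ma-def2-SVP (with p functions on hydrogen), both on the geometries optimised in a conductor-like polarizable continuum model of water, in electronic energy, raises the barrier, counted from the reactant at its lowest located minimum, by 2.2 kcal/mol. By the same comparison, going from the gas phase to a conductor-like polarizable continuum model of acetonitrile at B3LYP-D3(BJ)/ma-def2-SVP (with p functions on hydrogen), both on the geometries optimised in a conductor-like polarizable continuum model of water, in electronic energy, raises the barrier, counted from the reactant at its lowest located minimum, by 2.2 kcal/mol. A third continuum completes the series: going from the gas phase to a conductor-like polarizable continuum model of dichloromethane at B3LYP-D3(BJ)/ma-def2-SVP (with p functions on hydrogen), both on the geometries optimised in a conductor-like polarizable continuum model of water, in electronic energy, raises the barrier, counted from the reactant at its lowest located minimum, by 2.0 kcal/mol.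

Past the saddle point, the step leads to the product. The path ends with a -5.0 kcal/mol reaction energy in electronic energy between the minima at the two ends of the path at ωB97M-V/def2-TZVP//B3LYP-D3(BJ)/ma-def2-SVP (with p functions on hydrogen) in a conductor-like polarizable continuum model of water. The geometry's own method has a -4.5 kcal/mol reaction energy in electronic energy between the minima at the two ends of the path at B3LYP-D3(BJ)/ma-def2-SVP (with p functions on hydrogen) in a conductor-like polarizable continuum model of water. The separated species show a -5.2 kcal/mol reaction energy in electronic energy between the separate, relaxed molecules of the two sides at ωB97M-V/def2-TZVP//B3LYP-D3(BJ)/ma-def2-SVP (with p functions on hydrogen) in a conductor-like polarizable continuum model of water. The blind forecast of -20.0 kcal/mol for the reaction energy in electronic energy between the separate, relaxed molecules of the two sides at ωB97M-V/def2-TZVP//B3LYP-D3(BJ)/ma-def2-SVP (with p functions on hydrogen) in a conductor-like polarizable continuum model of water lies 14.8 kcal/mol under the calculated value.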